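Bonds to make and break, read off `[CH:7]#[N+:1][CH2-:4].C[C:2](C)=[N:6]CC#N>>C[C:2]1(C)[CH:7]=[N:1][CH2:4][N:6]1CC#N`: C7-C2 and C4-N6 are the two to make, and C2-N6, drawn double, drops to a single bond. As drawn, from left to right, this step is a 1,3-dipolar cycloaddition of a nitrile ylide to an imine. The ylide, `[CH:7]#[N+:1][CH2-:4]`, is a three-atom chain: C7 carries one hydrogen and a triple bond to N1, N1 carries the formal plus charge, and C4 is a methylene end with the formal minus charge. The imine, `C[C:2](C)=[N:6]CC#N`, has two methyl groups on its carbon C2 and a cyanomethyl group on its nitrogen N6. New in `C[C:2]1(C)[CH:7]=[N:1][CH2:4][N:6]1CC#N` is a five-membered ring of C2, C7, N1, C4 and N6, with no formal charges left: C2 now bears C7 beside its methyl groups, C7 has a double bond to N1, C4 is a methylene between two nitrogens, and N6 is an amine nitrogen with three carbon neighbours. Both barriers are electronic energies in the gas phase, counted from the separated molecules, on geometries from B3LYP-D3(BJ)/def2-SVP. At B3LYP-D3(BJ)/def2-SVP this step's barrier is 3.2 kcal/mol, at B3LYP-D3(BJ)/def2-TZVP 6.0 kcal/mol: a move by +2.8 kcal/mol. Computed alike, 31 steps of its class show a median move of +1.8 kcal/mol; eight of ten are found in the span from +1.3 kcal/mol to +2.7 kcal/mol: this step lies over the upper end of that span. For a next step computed alike expect the barrier at B3LYP-D3(BJ)/def2-TZVP within 0.9 kcal/mol of its barrier at B3LYP-D3(BJ)/def2-SVP plus the class's median: in the class itself that held for eight of ten or more of the steps. With no median added, this step's two barriers, 3.2 kcal/mol and 6.0 kcal/mol, are 2.8 kcal/mol apart; adding the median gives 5.0 kcal/mol and leaves 1.0 kcal/mol: outside the allowance. The 31 steps counted include this step.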